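Which end of the diene `N#C/[CH:3]=[CH:4]/[CH:1]=[CH2:6]` takes the sulfur of `c1ccc([C:7](c2ccccc2)=[S:9])cc1`?

Let us walk along the drawing on the board. The diene has its cyano group on C3, then comes C4, then C1, and it stops at a methylene end, C6. The substituted end is C3 and the bare end is C6. The partner carries two phenyl groups on C7, and C7 holds a double bond to S9. Each end of the diene has to find one end of that double bond, and there are exactly two ways of pairing them.

We write the pairing with sulfur on the cyano-bearing carbon as `N#C/[CH:3]=[CH:4]/[CH:1]=[CH2:6].c1ccc([C:7](c2ccccc2)=[S:9])cc1>>N#C[C@@H:3]1[CH:4]=[CH:1][CH2:6][C:7](c2ccccc2)(c2ccccc2)[S:9]1`. Here C6-C7 forms and C3-S9 forms. We write the other pairing as `N#C/[CH:3]=[CH:4]/[CH:1]=[CH2:6].c1ccc([C:7](c2ccccc2)=[S:9])cc1>>N#C[C@@H:3]1[CH:4]=[CH:1][CH2:6][S:9][C:7]1(c1ccccc1)c1ccccc1`. Here C3-C7 forms and C6-S9 forms. Each drawing closes a six-membered ring with one sulfur in it. The two products differ in what stands beside the cyano-bearing carbon: in one, C3 is bonded to sulfur, and in the other, C3 is bonded to the carbon with the two phenyl groups. In both drawings C7-S9, C3-C4 and C1-C6 drop to single bonds and C1-C4 rises to a double bond.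

Three things are open. How far have the new bonds come at each transition state? How high is each barrier? And what differs in the charges there?

We take the pairing with sulfur on C3 to its saddle point, where the optimised structure has 2.24 Å for C6-C7 and 2.40 Å for C3-S9 at the transition state of the sulfur at more substituted end path. The pairing with sulfur on C6 comes to 2.69 Å for C3-C7 and 2.11 Å for C6-S9 at the transition state of the sulfur at less substituted end path. To speak of progress we need our terms: charges are IAO charges and bond orders are Wiberg bond orders in the IAO basis, at B3LYP-D3(BJ)/def2-SVP. For the two bonds of the pairing with sulfur on C6, C6-S9 is further along than C3-C7 at the transition state of the sulfur at less substituted end path. Along the reaction coordinate, the transition state is central in both paths.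

Now the heights, and with them our convention: unless something else is named, an energy here is an electronic energy at ωB97M-V/def2-TZVP on geometries from B3LYP-D3(BJ)/def2-SVP in the gas phase and a barrier is counted from the separated molecules. In the calculation, going from the sulfur at less substituted end path to the sulfur at more substituted end path raises the barrier in electronic energy above the separated molecules at ωB97M-V/def2-TZVP//B3LYP-D3(BJ)/def2-SVP in the gas phase by 5.4 kcal/mol, from 12.7 kcal/mol to 18.1 kcal/mol. The sulfur at less substituted end path is favoured over the sulfur at more substituted end path, of the paths computed. The energies from the geometry optimisations give a second view: the barrier in electronic energy above the separated molecules at B3LYP-D3(BJ)/def2-SVP in the gas phase on the sulfur at less substituted end path, 4.1 kcal/mol, is lower than that on the sulfur at more substituted end path, 12.2 kcal/mol.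

Next we look at the products of the two drawings, relaxed and apart. The reaction energy in electronic energy between the separate, relaxed molecules of the two sides at ωB97M-V/def2-TZVP//B3LYP-D3(BJ)/def2-SVP in the gas phase on the sulfur at less substituted end path, -32.0 kcal/mol, is lower than that on the sulfur at more substituted end path, -30.6 kcal/mol.

We go back to the two saddle points and ask about charge, atom by atom. At the ends of the diene, the saddle point with sulfur on C3 has C3 with a charge of -0.16 e at the transition state of the sulfur at more substituted end path and C6 with a charge of -0.24 e. The saddle point with sulfur on C6 has C3 with a charge of -0.22 e at the transition state of the sulfur at less substituted end path and C6 with a charge of -0.28 e. On the carbon of the partner, the charge on C7 at the transition state of the sulfur at less substituted end path, -0.08 e, and that at the transition state of the sulfur at more substituted end path, -0.07 e, are about the same. On its sulfur, the charge on S9 at the transition state of the sulfur at more substituted end path, -0.03 e, is more negative than that at the transition state of the sulfur at less substituted end path, 0.08 e.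

Does the barrier go along with the charge on S9 at the transition state?

In this pair the lower barrier in electronic energy above the separated molecules at ωB97M-V/def2-TZVP//B3LYP-D3(BJ)/def2-SVP in the gas phase goes with the more positive charge on S9 at the transition state.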